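The first thought on seeing `C/N=[C:8](/N)[C:6](=[O:9])[CH2:4]C>>[O+:9]#[C-:6].C/N=[C:8](/N)[CH2:4]C` would be of carbon monoxide leaving while C4 moved from C6 onto C8. What can be read off the drawing alone? C6 carries O9 and is bonded to both C4 and C8. C4 carries a methyl group, and C8 carries an amino nitrogen and an imino nitrogen. C4-C6 and C8-C6 break, C4-C8 forms, and O9 stays on C6.

What would such a move cost? The forecaster pictured C4 bridging C6 and C8 in a three-membered arrangement as the carbonyl unit swung away. The forecaster reasoned that C4 would have to be partly detached from C6 and partly attached to C8 at once, and that such a bridge would be costly. It reasoned that no free radical or carbene would be there to make the shift cheap. It expected the ethyl group to migrate poorly as a primary alkyl. The forecaster argued that the imino nitrogen would make C8 somewhat electrophilic, and that the amino lone pair would push density back. Where would the saddle point lie? The forecaster judged that the large reorganization would place it late, and that C4-C6 would be nearly ruptured before C4-C8 was well formed. From all this it guessed one value for the barrier and one length each for C4-C6 and C4-C8.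

Testing any of that requires a fixed convention for the energies. Unless something else is named, an energy here is an electronic energy at ωB97M-V/def2-TZVP on geometries from B3LYP-D3(BJ)/def2-SVP in the gas phase, and a barrier is counted from the minimum at the reactant end of the path. How high, then, is the climb, and does the answer depend on the method? Keeping the structures of the saddle point and of the minima on both sides as B3LYP-D3(BJ)/def2-SVP gave them, the barrier in electronic energy above the minimum at the reactant end of the path in the gas phase is 79.3 kcal/mol at B3LYP-D3(BJ)/def2-SVP, 83.3 kcal/mol at M06-2X/def2-TZVP and 84.8 kcal/mol at ωB97M-V/def2-TZVP. The blind forecast of 58.0 kcal/mol for the barrier in electronic energy above the minimum at the reactant end of the path at ωB97M-V/def2-TZVP//B3LYP-D3(BJ)/def2-SVP in the gas phase came out 26.8 kcal/mol too low.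

What kind of point has been found? The optimised structure has a single imaginary frequency of 705i cm-1. Which motions make up that mode? C4-C8 makes up 52% of the stretching of the three forming and breaking bonds in the imaginary mode, and C4-C6 makes up 40% of the stretching of the three forming and breaking bonds in the imaginary mode. C8-C6 makes up 9% of the stretching of the three forming and breaking bonds in the imaginary mode. Does the change come in separate stages? Along the path the bonds change in one stage.

Now the geometry, bond by bond. A distance means little without its end point, and the new bond has one: the calculation arrives at a C4-C8 distance of 1.52 Å at the product end of the path. How close has that bond come at the saddle? The optimised structure has a C4-C8 distance of 2.06 Å at the transition state. The forecast of 2.05 Å for C4-C8 came out 0.01 Å too short, which counts as a hit.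

What of the other bond at C4? It begins at a C4-C6 distance of 1.51 Å at the reactant end of the path and stands at a C4-C6 distance of 2.16 Å at the transition state. The forecast of 2.15 Å for C4-C6 came out 0.01 Å too short, which counts as a hit.

One bond remains, the link between the two carbons that C4 bridges. It begins at a C8-C6 distance of 1.53 Å at the reactant end of the path and stands at a C8-C6 distance of 1.46 Å at the transition state.

Distances alone leave open how much bonding remains, so a second measure is needed. Bond orders are Wiberg bond orders in the IAO basis and charges are IAO charges, at B3LYP-D3(BJ)/def2-SVP. The computed structure carries a bond order of 0.35 for C4-C8 at the transition state, a bond order of 0.35 for C4-C6 and a bond order of 1.00 for C8-C6. Alongside stands a bond order of 2.05 for C6-O9.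

How far has each bond come on its way? C4-C8 has covered 36% of the way to its product bond order, and C4-C6 has covered 64% of the way to its product bond order. C8-C6 has covered -10% of the way to its product bond order. The three forming and breaking bonds have made 30% of their change in bond order on average. The blind forecast that the transition state would be late does not hold: the transition state is early.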